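`CC[N+:7](=[CH2:1])[O-:4].FC[C:5]#[CH:9]`

Five atoms make up the ring in which the bonds change: C1, N7 and O4 from one molecule, C5 and C9 from the other. Here is the reaction as drawn: `CC[N+:7](=[CH2:1])[O-:4].FC[C:5]#[CH:9]>>CC[N:7]1[CH2:1][C:5](CF)=[CH:9][O:4]1`. The step drawn here, read from left to right, is a 1,3-dipolar cycloaddition of a nitrone to an alkyne.

Take the two partners on the left one at a time. In `[CH2:1]=[N+:7]([O-:4])CC`, N7 carries an ethyl group and a formal positive charge, O4 is bonded to N7 and carries a formal negative charge, and C1 is a methylene end, double-bonded to N7. In `[CH:9]#[C:5]CF`, C9 is the end of the triple bond and carries a hydrogen, while C5 is the inner carbon and carries the fluoromethyl group. The ethyl group and the fluorine lie outside the ring of five.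

Now the bookkeeping, which any of us does with a pencil. Two bonds form: C1-C5 joins the methylene end to the inner alkyne carbon, and O4-C9 joins the oxygen to the carbon that bears the hydrogen. C1-N7 drops to a single bond. C5-C9 is drawn triple on the left and double on the right. The formal charges on N7 and O4 are absent on the right. The product, `CCN1CC(CF)=CO1`, is a five-membered ring with nitrogen and oxygen side by side, the ethyl group on the nitrogen, and a carbon-carbon double bond that carries the fluoromethyl group at one end and a hydrogen at the other.

For someone planning this reaction, the open points are plain ones, and the calculation can speak to them. Unless something else is named, barriers are counted from the complex of the two partners and given in electronic energy, in the gas phase, at B3LYP-D3(BJ)/def2-SVP. The charges are IAO charges and the bond orders are of Wiberg's kind, in the IAO basis.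

The two new bonds to follow are C1-C5 and O4-C9. Where does the transition state lie, and how high does it stand? 41% of the way along the stretch of the path in which the bonds change, the electronic energy at B3LYP-D3(BJ)/def2-SVP in the gas phase lies 13.6 kcal/mol above the complex of the two partners; C1-C5 measures 2.20 Å (bond order 0.33), O4-C9 measures 2.06 Å (0.35). The climb comes out as a 13.6 kcal/mol barrier at B3LYP-D3(BJ)/def2-SVP in the gas phase, in electronic energy, above the complex of the two partners. Beside it stands a 16.5 kcal/mol barrier at ωB97M-V/def2-TZVP//B3LYP-D3(BJ)/def2-SVP in the gas phase, in electronic energy, above the complex of the two partners.

Which end of the path does this transition state lie nearer to? Judged by how far the bond changes have come at the transition state, 32% on average (under 40% early, over 60% late), the transition state is early; the per cent of the stretch says where it lies on the way, which is another measure. Along the path the bonds change in one stage.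

Past the transition state, the atoms to watch are still C1, C5, O4 and C9. 74% of the way along the stretch of the path in which the bonds change, the electronic energy at B3LYP-D3(BJ)/def2-SVP in the gas phase lies 6.6 kcal/mol below the complex of the two partners; C1-C5 measures 1.78 Å (bond order 0.80), O4-C9 measures 1.73 Å (0.78). From the point at 74% of that stretch the energy has 37.6 kcal/mol yet to fall to the minimum at the product end of the path. The step as drawn has a reaction energy of -44.2 kcal/mol at B3LYP-D3(BJ)/def2-SVP in the gas phase, in electronic energy, between the minima at the two ends of the path.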